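Which bonds, by their atom labels, have to be made and broken in `C=[C:3]([CH:6]=[C:9](O)O)[CH2:2][CH3:4]>>[CH2:4]=[CH2:2].C=[C:3]=[CH:6][CH:9](O)O`? This step is classed by the bonds that change in it: a carbon-hydrogen bond forms, a carbon-carbon bond breaks, a carbon-hydrogen bond breaks, two carbon-carbon single bonds become double bonds and a carbon-carbon double bond becomes a single bond; the other members are steps that start from one molecule, taken from two public data sets and computed anew, that share this pattern. In the steps of one class the same bonds change and the same ones share an atom; the members have at most 10 non-hydrogen atoms. C9-H4 has to be made, and C4-H4 and C2-C3 have to be broken. One molecule goes in and two come out. The starting molecule is an open-chain diene. C3 carries a methylene end through a double bond, and the single bond C3-C6 joins it to C6, which bears one hydrogen and is double-bonded to C9. C9 bears two hydroxyl groups and no hydrogen. C3 also carries an ethyl group, tied on through C2-C3: C2 is the methylene carbon of that group and C4 its methyl carbon, and H4 is one of the three hydrogens on C4. At the saddle point the reacting atoms form a ring of six atoms: C3, C6, C9, H4, C4 and C2. C2-C4 rises to a double bond, which makes C2 and C4 a molecule of ethene. C3-C6 rises to a double bond and C9-C6 drops to a single bond. The second product is an allene: C3 now has double bonds to its methylene end and to C6, and C9 bears the former H4 beside its two hydroxyl groups. Gas phase, electronic energies, barriers from the minimum at the reactant end of the path; the geometries come from B3LYP-D3(BJ)/def2-SVP. This step's barrier reads 74.6 kcal/mol at B3LYP/def2-SVP and 73.2 kcal/mol at B3LYP-D3(BJ)/def2-SVP, a move by -1.4 kcal/mol. The 50 steps of its class computed alike show -1.0 kcal/mol in the median for that change, eight of ten between -1.5 kcal/mol and -0.2 kcal/mol: this step lies inside that span. For a next step of this class computed alike, add the class's median to its barrier at B3LYP/def2-SVP and allow 0.8 kcal/mol either way for the barrier at B3LYP-D3(BJ)/def2-SVP: of the steps counted, eight of ten or more bear that out. Two distances for this step: 1.4 kcal/mol between its barriers at B3LYP/def2-SVP and at B3LYP-D3(BJ)/def2-SVP as they stand, 0.4 kcal/mol once the median is added (73.6 kcal/mol): the latter is within the allowance. This step is one of the 50 steps counted.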